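`[N-:4]=[N+:9]=[O:6].COB(OC)[CH:2]=[CH2:8]>>COB(OC)[C@@H:2]1[O:6][N:9]=[N:4][CH2:8]1`

`[N-:4]=[N+:9]=[O:6].CC(C)(C)[CH:2]=[CH2:8]>>CC(C)(C)[C@H:2]1[O:6][N:9]=[N:4][CH2:8]1`

Taken from left to right as drawn, each of the two reactions is a 1,3-dipolar cycloaddition of nitrous oxide to an alkene.

Both members share one partner on the left-hand side: nitrous oxide, a chain of three atoms, N4, N9 and O6, with N9 at its centre, a formal negative charge on N4 and a formal positive charge on N9. The second molecule on the left-hand side of each member is an alkene whose double bond joins C2 to the methylene end C8. The right-hand side of each reaction is a single molecule, a ring of five atoms in the sequence C2, O6, N9, N4, C8. Two bonds form in both members: O6-C2 and N4-C8. The double bonds of the left-hand side between C2 and C8 and between O6 and N9 are gone: C2-C8 drops to a single bond, and O6-N9 drops to a single bond. The formal charges on N4 and N9 are absent from the ring. The one group that is changed sits on C2: in the dimethoxyboryl member it is the dimethoxyboryl group, bonded to C2 through boron; in the tert-butyl member it is the tert-butyl group, bonded to C2 through its quaternary carbon. On both sides of each reaction this group sits directly on C2, an atom whose bonds change, and next to C8.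

Structures are not part of the comparison: reactants and products are those of B3LYP-D3(BJ)/def2-SVP, and so are the harmonic frequencies; which member has the lower, that is the more negative, reaction energy is said only for differences above 1.0 kcal/mol; the four reaction energies are computed at B3LYP-D3(BJ)/def2-SVP for the gas phase; for both members the reaction energy is taken between the separate, relaxed molecules of the two sides, right-hand side less left-hand side; free energy is meant at 298.15 K, with each molecule as an ideal gas at 1 atm; a product that is one molecule has less free motion than the two reactants had, and only the free energy counts that loss of entropy.

In electronic energy the dimethoxyboryl member shows a reaction energy of -6.6 kcal/mol, the tert-butyl member one of -10.6 kcal/mol; the difference comes to 4.0 kcal/mol, and the lower value belongs to the tert-butyl member.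

For the reaction energy in free energy the calculation returns 7.4 kcal/mol for the dimethoxyboryl member and 4.0 kcal/mol for the tert-butyl member; the tert-butyl member's reaction energy is the lower of the two, by 3.4 kcal/mol.

Run the tert-butyl member's reaction forwards and the dimethoxyboryl member's backwards, on paper: the energy of that exchange is the tert-butyl member's reaction energy less the dimethoxyboryl member's.

From electronic energy to free energy, +14.0 kcal/mol is the shift of the dimethoxyboryl member's reaction energy and +14.6 kcal/mol that of the tert-butyl member's; the difference between the two changes by 0.6 kcal/mol, from -4.0 kcal/mol to -3.4 kcal/mol.

In this class, where 242 pairs of 211 reactions are counted, one reaction energy shifts by 14.5 kcal/mol and a pair's difference by 0.4 kcal/mol (median sizes); in eight pairs out of ten the difference changes by 0.9 kcal/mol at most; a lower member can be named in electronic energy in 177 pairs: in free energy the same member is lower in 162, the other in none, and the call is too close in 15; this pair was itself counted for the class.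

If a pair is a new one of this class, take the difference in free energy to be its value in electronic energy: within 0.9 kcal/mol of that value eight times out of ten; the ranking is kept in 162 of 177 ranked pairs; a difference changes by 0.4 kcal/mol in the median, a reaction energy on its own shifts by 14.5 kcal/mol: at least twice as much; the 0.9 kcal/mol reflects how the differences scatter, not how accurate the harmonic treatment is.

Carried over unchanged, this pair's difference would be off by 0.6 kcal/mol, within the 0.9 kcal/mol allowed; the tert-butyl member stays the lower member, in electronic energy and in free energy.

How often such an estimate holds was counted on some computed cases of the class; for further cases it may hold less often.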